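`Cl/[CH:1]=[CH:5]/[CH:8]=[CH2:9].CC(C)[CH:7]=[O:4]`

Six atoms carry all the change in this step: C1, C5, C8 and C9 of the chlorodiene `[CH2:9]=[CH:8]/[CH:5]=[CH:1]/Cl`, and C7 and O4 of the aldehyde `CC(C)[CH:7]=[O:4]`. At the saddle point these reacting atoms form a ring of six, and the approach is exo. The chlorine stands on C1, the isopropyl group on C7. Reading the drawn structures through to the product `CC(C)[C@H:7]1[CH2:9][CH:8]=[CH:5][C@H:1](Cl)[O:4]1`, two bonds form: C9-C7 is a new bond from the methylene end of the diene to the carbonyl carbon, and C1-O4 is a new bond from the chlorine-bearing carbon to the oxygen. Inside the diene, C9-C8 drops to a single bond, C5-C1 drops to a single bond, and C8-C5 rises to a double bond. The carbonyl link C7-O4 drops to a single bond. What remains is a six-membered ring holding one oxygen and one double bond, with the chlorine and the isopropyl group on the two carbons next to that oxygen.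

The saddle point and the minima on both sides were optimised at B3LYP-D3(BJ)/def2-SVP in the gas phase. Every other level named below is a single point on those same structures. A barrier quoted for a step like this always belongs to some level. How high is it here, and what does each change of level do to it?

A word on conventions comes before any energy: what follows is electronic energy at B3LYP-D3(BJ)/def2-SVP in the gas phase wherever nothing else is named, with each barrier counted from the separated molecules.

I take the other levels by name, keeping the starting functional through its two other basis sets and then going on to the two other functionals. With the small Pople-type basis set, in electronic energy in the gas phase, the change from B3LYP-D3(BJ)/def2-SVP to B3LYP-D3(BJ)/6-31G(d)//B3LYP-D3(BJ)/def2-SVP moves the barrier, counted from the separated molecules, by 0.7 kcal/mol, which counts as about the same. With the triple-zeta basis set, in electronic energy in the gas phase, the change from B3LYP-D3(BJ)/def2-SVP to B3LYP-D3(BJ)/def2-TZVP//B3LYP-D3(BJ)/def2-SVP raises the barrier, counted from the separated molecules, by 3.4 kcal/mol. Then the functional is exchanged as well, and in electronic energy in the gas phase, the change from B3LYP-D3(BJ)/def2-SVP to M06-2X/def2-TZVP//B3LYP-D3(BJ)/def2-SVP raises the barrier, counted from the separated molecules, by 4.9 kcal/mol. For the remaining level, in electronic energy in the gas phase, the change from B3LYP-D3(BJ)/def2-SVP to ωB97X-D/6-311+G(d,p)//B3LYP-D3(BJ)/def2-SVP raises the barrier, counted from the separated molecules, by 4.8 kcal/mol.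

Those are the differences; a chemist planning around this cycloaddition also wants the heights themselves, in that same order of levels. According to the calculation, with the saddle point and the minima on both sides kept as optimised at B3LYP-D3(BJ)/def2-SVP, the barrier in electronic energy above the separated molecules in the gas phase comes to 21.9 kcal/mol at B3LYP-D3(BJ)/def2-SVP, 21.2 kcal/mol at B3LYP-D3(BJ)/6-31G(d), 25.2 kcal/mol at B3LYP-D3(BJ)/def2-TZVP, 26.8 kcal/mol at M06-2X/def2-TZVP and 26.6 kcal/mol at ωB97X-D/6-311+G(d,p).

And what does ring closure give back, once both new bonds are made? At the geometry's own level the computed answer is a reaction energy of -32.0 kcal/mol in electronic energy between the separate, relaxed molecules of the two sides at B3LYP-D3(BJ)/def2-SVP in the gas phase. With the small Pople-type basis set the same step has a reaction energy of -32.4 kcal/mol in electronic energy between the separate, relaxed molecules of the two sides at B3LYP-D3(BJ)/6-31G(d)//B3LYP-D3(BJ)/def2-SVP in the gas phase. The triple-zeta single point comes with a reaction energy of -25.0 kcal/mol in electronic energy between the separate, relaxed molecules of the two sides at B3LYP-D3(BJ)/def2-TZVP//B3LYP-D3(BJ)/def2-SVP in the gas phase. The next level in the series yields a reaction energy of -32.1 kcal/mol in electronic energy between the separate, relaxed molecules of the two sides at M06-2X/def2-TZVP//B3LYP-D3(BJ)/def2-SVP in the gas phase. The series closes with a reaction energy of -32.4 kcal/mol in electronic energy between the separate, relaxed molecules of the two sides at ωB97X-D/6-311+G(d,p)//B3LYP-D3(BJ)/def2-SVP in the gas phase.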